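I start with the drawn structures. `[C@]1(CO)(Cn2cc([C:4]#[CH:5])c(=O)[nH]c2=O)C[C@H]1CO.[N:7](=[N+:3]=[N-:1])C1CCCCC1>>n1(cc(c(=O)[nH]c1=O)-[c:4]1[cH:5][n:1][n:3][n:7]1C1CCCCC1)C[C@@]1(CO)[C@H](CO)C1`. On the left I see the substrate. It has a uracil ring, and one ring carbon of that uracil carries the alkyne. C4 is the alkyne carbon bonded to the ring. C5 is the terminal alkyne carbon, and it bears a hydrogen. A ring nitrogen of the uracil carries a methylene group, which leads to a three-membered carbon ring with two hydroxymethyl groups. None of that side chain reacts, so I set it aside. Next to the substrate stands the cyclohexyl azide. N7 carries the cyclohexyl ring, N3 is the middle nitrogen and N1 is the terminal one. Now the right side. The product has a new five-membered ring. C5 is bonded to N1 there, and C4 is bonded to N7. Two bonds form, C5-N1 and C4-N7. I commit to that reading.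

Read left to right, the step is a cycloaddition of an azide to a terminal alkyne that gives the 1,5-triazole.

Now the forecast, made blind. The forecaster had the structures, the changing bonds, the method and what was asked, but no number. It reasoned that the azide would have to bend at N3. It expected the alkyne to bend at C4 and C5 as well. The forecaster thought this distortion would be the main cost in the barrier. The forecaster judged that the uracil ring would give only slight help through conjugation. The forecaster assumed that the orientation would add a small penalty. The cyclohexyl group on N7 should hold back C4-N7, next to the uracil ring. C5 carries only hydrogen, so the forecaster reasoned that C5-N1 would be the shorter of the two forming bonds. C4-N7 should be the longer one.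

Now I want the energies. For these, barriers count from the complex of the two partners, as gas-phase electronic energy. Behind both geometries and energies stands OrbMol v2, a neural network potential. The potential aims to copy ωB97M-V/def2-TZVPD. A small network trained on similar steps at the potential's target DFT level corrected both geometries and energies.

I take the overall balance of the step first. The calculation finds an energy of reaction of -64.9 kcal/mol, from the first minimum to the last. Now the climb, which is the number I care about most. The calculation puts the step at an activation barrier of 26.5 kcal/mol. The blind guess of 23.0 kcal/mol for the barrier lies 3.5 kcal/mol under the calculated value. The start is one located arrangement of the partners, in one conformer, which need not be the lowest.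

Next I look at the transition state itself. GFN2-xTB yielded charges and Wiberg bond orders. I check the bonds of the two partners. The computed structure shows a C5-C4 bond order of 2.48 at the saddle point, an N7-N3 bond order of 1.50 and an N3-N1 bond order of 1.99. I go on to the two new bonds in the same structure, which show a C5-N1 bond order of 0.36 and a C4-N7 bond order of 0.23. For scale I want the lengths in the finished ring. The product has a C5-N1 distance of 1.35 Å at the product end and C4-N7 at 1.36 Å at the path's end.

Now the lengths at the saddle point, one bond at a time. I begin with the bond on the terminal carbon. The computed structure has C5-N1 at 2.00 Å in the transition state. The forecast of 2.09 Å for C5-N1 is 0.09 Å longer than the calculated value. Then I turn to the bond on the carbon that carries the uracil ring. Here I find C4-N7 at 2.22 Å at the saddle point. The guess of 2.21 Å for C4-N7 is 0.01 Å shorter than the calculated value.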